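`CC(=O)c1ccc([N:4]2[CH2:3][CH2:6][C:2]2=O)cc1`

The ring nitrogen N4 carries a benzene ring with an acetyl group at the para position, and it is also bonded to the carbonyl carbon C2 and to the methylene carbon C3. C2 carries the carbonyl oxygen and is bonded to the second methylene carbon, C6. C3 and C6 are bonded to each other and carry hydrogens and nothing else. That makes a four-membered ring, an amide closed on itself: a beta-lactam with an aryl group on nitrogen.

The step in question is `CC(=O)c1ccc([N:4]2[CH2:3][CH2:6][C:2]2=O)cc1>>CC(=O)c1ccc([N:4]=[C:2]=O)cc1.[CH2:3]=[CH2:6]`. One molecule stands on the left and two on the right: the aryl isocyanate `CC(=O)c1ccc(N=C=O)cc1` and ethene `C=C`. Neither side of the arrow shows a formal charge.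

Now go round the ring with a pencil and see what has to change. C6-C2 breaks. C3-N4 breaks. Those are the two bonds that break, and the ring is gone once both are lost. The two remaining ring bonds stay in place and change their order. C6-C3 rises to a double bond, so the two methylene carbons leave as ethene, each with its hydrogens. N4-C2 rises to a double bond, and C2 keeps its carbonyl oxygen, so N4 and the oxygen both end up double-bonded to C2. C2 starts with three neighbours, N4, C6 and the oxygen, and ends with two. N4 also starts with three neighbours and ends with two, its aryl group staying on it. The benzene ring and the acetyl group are drawn the same on both sides of the arrow. Read from right to left, the same drawing is a ring closure of ethene onto the N4-C2 double bond. How high is the climb from the intact ring to the two fragments?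

Energies are electronic, at B3LYP-D3(BJ)/def2-SVP; the barrier is counted from the minimum at the reactant end of the path; each number in a solvent rests on single points at the gas-phase geometries and is set against the gas phase; 0.5 kcal/mol or less counts as about the same. For opening this ring, the calculation arrives at a barrier of 58.5 kcal/mol in the gas phase. In acetonitrile the conductor-like model raises the barrier by 0.1 kcal/mol and SMD raises it by 0.6 kcal/mol: the first counts as about the same as in the gas phase. In toluene the conductor-like model raises the barrier by 0.1 kcal/mol and SMD raises it by 0.9 kcal/mol: the first counts as about the same as in the gas phase. Acetonitrile and toluene leave the barrier about where the other does, 0.0 kcal/mol apart, both in the conductor-like model. Charges are IAO charges. The labelled atoms are N4, C2, C3 and C6, the atoms of the lactam ring as drawn; at them C6-C2 and C3-N4 break, and C6-C3 and N4-C2 each rise to a double bond. Signs aside, the labelled atoms bear 0.27 e more charge at the transition state than at the reactant end of the path. In every 100 steps computed alike whose labelled atoms bear over 0.10 e more charge, signs aside, at the transition state, acetonitrile in the conductor-like model lowers the barrier in 71, raises it in 9 and leaves it about the same in 20: this step belongs to the 20 with about the same barrier; in SMD acetonitrile raises this step's barrier.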